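`CC(=O)/[CH:3]=[CH:6]/[CH:5]=[CH2:9].C[N:4]=[O:1]>>CC(=O)[C@@H:3]1[CH:6]=[CH:5][CH2:9][O:1][N:4]1C`

`[CH2:3]=[CH:6][CH:5]=[CH2:9].C[N:4]=[O:1]>>C[N:4]1[CH2:3][CH:6]=[CH:5][CH2:9][O:1]1`

Each of the two reactions drawn here, read from left to right, is a hetero-Diels-Alder reaction of a diene with a heterodienophile.

The single change between the two structures is the group on C3: the acetyl member carries an acetyl group there, joined through its carbonyl carbon, and the hydrogen member carries a hydrogen atom. The diene chain runs C3, C6, C5, C9; in the hydrogen member it is butadiene, and in the acetyl member it is butadiene with one terminal hydrogen replaced by the acetyl group. C3 is a terminal carbon of the diene and takes a new bond, which places the changed group directly on a reacting atom. C9 is a methylene end in both members. The partner in both is nitrosomethane, with a methyl group on N4 and a double bond N4-O1. Two bonds form, C3-N4 and C9-O1, and no two atoms bonded in the reactants are parted in the products. N4-O1 drops to a single bond, as do C3-C6 and C5-C9, and C6-C5 rises to a double bond. Each product is a six-membered ring of O1, N4, C3, C6, C5 and C9, with the methyl group on N4. In the product of the acetyl member the acetyl group remains on C3, now a stereocentre bonded to N4; in the product of the hydrogen member C3 is a methylene group.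

For either member a barrier is the height above the separated molecules; no lower barrier is named where the two lie within 1.0 kcal/mol; the kind of energy and the level stay the same throughout: electronic energy, at B3LYP-D3(BJ)/def2-SVP; one set of geometries, from the gas phase, serves both media.

The acetyl member comes to a barrier of 4.3 kcal/mol in the gas phase, the hydrogen member to one of 4.5 kcal/mol: the two lie 0.2 kcal/mol apart, too close to call.

In a conductor-like polarizable continuum model of acetonitrile, the acetyl member has a barrier of 7.1 kcal/mol and the hydrogen member one of 5.7 kcal/mol; the gap is 1.4 kcal/mol, and the lower barrier is the hydrogen member's.

Going from the gas phase to the conductor-like model of acetonitrile, the barrier of the acetyl member moves by +2.8 kcal/mol, that of the hydrogen member by +1.2 kcal/mol; with its sign, as the hydrogen member's barrier less the acetyl member's, the gap reads +0.2 kcal/mol and then -1.4 kcal/mol: a move of 1.6 kcal/mol.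

With 501 pairs of 513 reactions of this class counted, a barrier's move has a median size of 0.9 kcal/mol, a gap's move one of 0.6 kcal/mol, and eight of ten gaps move by no more than 1.3 kcal/mol; where the gap is called in the gas phase, in 350 pairs, the order holds in the conductor-like model of acetonitrile in 322, turns in none and is too close to call in 28; this pair is among those counted.

Turning to a further pair of the class, the gap in the gas phase carries over to the conductor-like model of acetonitrile as it is, within 1.3 kcal/mol in eight cases of ten; a single barrier moves further, though by less than twice as much: 0.9 kcal/mol in the median against 0.6 kcal/mol; these numbers are on the change of medium alone, not on how true the continuum model is.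

For this pair the gap's move is 1.6 kcal/mol: beyond the 1.3 kcal/mol of eight in ten; and an order that cannot be called in the gas phase is called in the conductor-like model of acetonitrile: the lower barrier is the hydrogen member's.

How often such an estimate holds was counted on some computed cases of the class; for further cases it may hold less often.

Outside that comparison, on the same geometries, the more reliable ωB97M-V/def2-TZVP gives gas-phase barriers of 13.9 kcal/mol for the acetyl member and 13.8 kcal/mol for the hydrogen member.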